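Take the reaction as drawn, `c1cc(C[S:8][O:2][CH2:1][C:5]#[CH:9])co1>>c1cc(C[S@:8]([CH:9]=[C:5]=[CH2:1])=[O:2])co1`: in the reactant, S8 carries a methylene linker to the third ring position of a furan and is singly bonded to O2, and O2 bears a propargyl group. The step drawn here, read from left to right, is a [2,3]-sigmatropic rearrangement of a propargylic sulfenate to an allenyl sulfoxide.

The propargyl group supplies three of the labelled atoms. C1 is its methylene carbon, carrying two hydrogens and standing between O2 and C5. C5 is the inner alkyne carbon and carries no hydrogen. C9 is the terminal alkyne carbon, with one hydrogen, and it is the open end of the chain. S8 has two neighbours as drawn, the methylene linker and O2. Along the chain, three atoms separate S8 from C9: O2, C1 and C5.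

The two drawn structures fix the connectivity at each end of the step, and the account here stays with that connectivity. C9-S8 forms, a new bond from sulfur to the alkyne terminus. C1-O2 breaks, and the oxygen leaves the propargyl methylene. O2-S8 rises to a double bond, and C5-C1 rises to a double bond. C9-C5, a triple bond in the reactant, is a double bond in the product. S8 now bears doubly bonded O2, the allene carbon C9 and the methylene linker, and the drawing gives this sulfur one defined configuration. C1 is now the terminal methylene of the allene.

The furan ring and the methylene linker hold none of the bonds that change. At the saddle point, the reacting atoms C1, O2, S8, C9 and C5 form a ring of five atoms.

Both barriers count from the reactant at its lowest located minimum, at B3LYP-D3(BJ)/def2-SVP in the gas phase, with geometries and harmonic frequencies of that level; in this class one molecule passes through the saddle point. The energy that vibrations keep at absolute zero, the zero-point energy, differs between starting point and saddle point: that difference is added. A correction of -1.4 kcal/mol leads from 21.7 kcal/mol in electronic energy to 20.3 kcal/mol with zero-point energy. 66 reactions of the class are counted: their median correction is -1.5 kcal/mol, and four of five run from -1.8 kcal/mol to -1.3 kcal/mol. Among these reactions a correction of -1.5 kcal/mol brought the electronic barrier to the one with zero-point energy, within a margin of 0.3 kcal/mol, in at least four cases in five. What the median correction gives here, 20.2 kcal/mol, misses the computed 20.3 kcal/mol by 0.1 kcal/mol: inside the margin.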